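`C=C1C[CH-:1][N+:5]2=[N:7][C@:2]12C`

The bonds that change, apart from C1-N5, sit in a ring of three atoms: C2, N5 and N7. In the starting material `C=C1C[CH-:1][N+:5]2=[N:7][C@:2]12C` this small ring shares its C2-N5 edge with a five-membered ring, which runs from C2 through the carbon that carries the exocyclic methylene group, then a ring methylene carbon, then C1, and closes at N5. C2 also carries a methyl group. As drawn, C1 bears the negative formal charge and N5, doubly bonded to N7, bears the positive one. The product `C=C1C[CH:1]=[N:5][N:7]=[C:2]1C` has a single six-membered ring and carries no formal charges.

Reading one drawing against the other gives the list of changes. C2-N5 breaks, and with it the shared edge goes, so the two fused rings merge into one. C1-N5 rises to a double bond. C2-N7 rises to a double bond. N5-N7 drops to a single bond. The methylene group and the methyl group are the same on both sides of the arrow.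

That leaves several questions for a chemist who wants to know what this ring opening costs. How long is the C2-N5 bond where the change sets in, and how long where it ends? Where along the way does the top of the hill lie? How high is that hill? Does the path hold a resting place between the two structures?

Two conventions come in ahead of the numbers. On energies, unless something else is named, an energy here is an electronic energy at B3LYP-D3(BJ)/def2-SVP in the gas phase, and a barrier is counted from the minimum at the reactant end of the path. On bonding, bond orders are Wiberg bond orders in the IAO basis.

Start at the reactant end and look at the shared edge of the two rings. The calculation finds that 1% into the stretch of the path in which the bonds change, the electronic energy at B3LYP-D3(BJ)/def2-SVP in the gas phase stands at 0.8 kcal/mol above the minimum at the reactant end of the path; C2-N5 is 1.49 Å long (bond order 0.82).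

The next thing to look for is the saddle point. According to the calculation, the transition state comes at 20% of the stretch of the path in which the bonds change, and judged by how far the bond changes have come, the transition state is early. For its height the calculation gives a barrier of 2.5 kcal/mol in electronic energy above the minimum at the reactant end of the path at B3LYP-D3(BJ)/def2-SVP in the gas phase. A single-point check on the same geometries gives a barrier of 1.8 kcal/mol in electronic energy above the minimum at the reactant end of the path at ωB97M-V/def2-TZVP//B3LYP-D3(BJ)/def2-SVP in the gas phase.

Past the top, keep watching the same pair of atoms and ask how far along the break has come. In the calculation, C2-N5 is half changed at 44% of the stretch of the path in which the bonds change. As to a resting place on the way, the path runs in one stage.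

What remains is the product end, where C2 and N5 sit on either side of N7 in the new six-membered ring. There the calculation finds that 98% into the stretch of the path in which the bonds change, the electronic energy at B3LYP-D3(BJ)/def2-SVP in the gas phase stands at -29.6 kcal/mol above the minimum at the reactant end of the path; C2-N5 is 2.20 Å long (bond order 0.08).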